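Notes for later, one step, two molecules. The reactant end of the path has two partners: the carbonyl oxide `C[C:6](C)=[O+:7][O-:8]` and the alcohol `C1CC1C[OH:5]`. In the carbonyl oxide, C6 carries two methyl groups and a double bond to O7; O7 has the formal plus charge and is bonded to O8, which has the formal minus charge. In the alcohol, O5 carries H5 and a methylene group, and that methylene group is attached to a three-membered carbon ring.

Whole step as drawn: `C[C:6](C)=[O+:7][O-:8].C1CC1C[OH:5]>>C[C:6](C)([O:7][OH:8])[O:5]CC1CC1`. The step drawn here, read from left to right, is a gas-phase addition of the O-H bond of a single water or alcohol molecule across a carbonyl oxide.

Reading off the two sides, C6-O5 is a new bond and O8-H5 is a new bond, so two bonds form. O5-H5 breaks. C6-O7 drops to a single bond, and O7 and O8 lose their formal charges. H5 moves from O5 to O8, and O5 ends up on C6. On the right, C6 has four single bonds: two to methyl carbons, one to O5, one to O7. The methylene group and the three-membered ring appear on both sides as drawn.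

Two conventions for these notes. By bond order is meant the Wiberg bond order in the IAO basis. Energies are given in electronic energy at B3LYP-D3(BJ)/def2-SVP in the gas phase, unless something else is named, and a barrier is counted from the complex of the two partners.

The atoms to watch on the computed path are C6 and O5, O8 and H5, and the pair O5 and H5. 3% into the stretch of the path in which the bonds change, the electronic energy at B3LYP-D3(BJ)/def2-SVP in the gas phase stands at 5.7 kcal/mol above the complex of the two partners; C6-O5 is 2.30 Å long (bond order 0.12), O8-H5 is 1.75 Å long (0.13), O5-H5 is 1.00 Å long (0.74).

How high does the climb go? In the calculation the top comes out as a barrier of 8.6 kcal/mol in electronic energy above the complex of the two partners at B3LYP-D3(BJ)/def2-SVP in the gas phase. Beside it stands a barrier of 8.1 kcal/mol in electronic energy above the complex of the two partners at ωB97M-V/def2-TZVP//B3LYP-D3(BJ)/def2-SVP in the gas phase.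

Where does the transition state lie on the way? The transition state comes at 36% of the stretch of the path in which the bonds change. And how far have the bond changes come there? Judged by how far the bond changes have come at the transition state, 28% on average (under 40% early, over 60% late), the transition state is early; the per cent of the stretch says where it lies on the way, which is another measure.

Now the two bonds at H5. Do O8-H5 and O5-H5 change one after the other, or as a pair? Along the path O8-H5 and O5-H5 change together. Which of the two is further along at the transition state? O8-H5 and O5-H5 are about equally far along at the transition state. And where does each of the three drawn bonds, C6-O5 included, pass the midpoint of its change? C6-O5 reaches half of its change at 45% of the stretch of the path in which the bonds change; O8-H5 reaches half of its change at 45% of that stretch; O5-H5 reaches half of its change at 46% of that stretch. Along the path the bonds change in one stage.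

Then the same three bonds on the computed path: C6-O5, O8-H5, O5-H5. 99% into the stretch of the path in which the bonds change, the electronic energy at B3LYP-D3(BJ)/def2-SVP in the gas phase stands at 22.5 kcal/mol below the complex of the two partners; C6-O5 is 1.45 Å long (bond order 0.91), O8-H5 is 0.98 Å long (0.79), O5-H5 is 1.82 Å long (0.07). The point at 99% of that stretch is not the path's end: its energy stands 3.7 kcal/mol above the minimum at the product end of the path. The calculation gives a reaction energy in electronic energy between the minima at the two ends of the path at B3LYP-D3(BJ)/def2-SVP in the gas phase that comes to -26.2 kcal/mol.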